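Reacting atoms in `C/[CH:1]=[C:5](C)\[N:6]=[CH:3]\O>>C[CH:1]1[C:5](C)=[N:6][CH:3]1O`, as drawn: C1 carries a methyl group and one hydrogen, its neighbour C5 carries a methyl group, N6 carries no substituent, and C3 carries a hydroxyl group and one hydrogen. A carbon-carbon bond forms, a carbon-nitrogen single bond becomes a double bond, a carbon-carbon double bond becomes a single bond and a carbon-nitrogen double bond becomes a single bond: this step and the other members of its class, steps that start from one molecule, taken from a public data set and computed anew, share this pattern of bonds. Membership goes by the changing bonds and by which of them share an atom, not by what else the molecule bears; the largest member has 10 non-hydrogen atoms.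

The reactant `C/[CH:1]=[C:5](C)\[N:6]=[CH:3]\O` is an open-chain azadiene, running C1, C5, N6, C3 along its backbone, with double bonds at C1-C5 and C3-N6 and a single bond at C5-N6 between them. C1 and C3 stand at the two ends of that backbone, and each is a carbon with a double bond. C3-C1 forms as a new bond between those two ends. C1-C5 drops to a single bond, C3-N6 drops to a single bond, and C5-N6 rises to a double bond. The product `C[C:5]1=[N:6][CH:3](O)[CH:1]1C` is a four-membered ring with one nitrogen and one double bond in it. Now C1 bears its methyl group, one hydrogen and the new bond to C3, and C3 bears its hydroxyl group, one hydrogen and that same new bond. C5 bears its methyl group and the double bond to N6, and N6 carries nothing beyond its two ring bonds.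

The geometries come from B3LYP-D3(BJ)/def2-SVP; the barriers, electronic energies in the gas phase, count from the minimum at the reactant end of the path. -0.8 kcal/mol: by so much this step's barrier moves from B3LYP-D3(BJ)/def2-SVP, 39.3 kcal/mol, to ωB97M-V/def2-TZVP, 38.5 kcal/mol. Of its class 289 steps are computed alike: for them that move has a median of -0.8 kcal/mol, and eight of ten lie between -3.4 kcal/mol and +0.7 kcal/mol: this step lies inside that span. The class's median move, -0.8 kcal/mol, is smaller than the allowance, so it is the allowance that counts; what carries over to a next step computed alike is the barrier at B3LYP-D3(BJ)/def2-SVP plus the class's median, with an allowance of 2.6 kcal/mol, as an estimate of the barrier at ωB97M-V/def2-TZVP: in the class itself that held for eight of ten or more of the steps. This step itself: 39.3 kcal/mol at B3LYP-D3(BJ)/def2-SVP against 38.5 kcal/mol at ωB97M-V/def2-TZVP, 0.8 kcal/mol apart; with the median added 38.5 kcal/mol, 0.0 kcal/mol apart: within the allowance. This step belongs to the 289 steps counted.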